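Let us begin with what the forecaster had in front of it: the two structures, the bonds that change, the level, the medium and the question. It had no number from the calculation. We put the same things on the board. Partner A is `O=[C:9]=[CH:7]Br`, which bears C7 and C9, and partner B is `COC(=O)OC[CH:2]=[O:3]`, which bears C2 and O3. The drawn product holds a four-membered ring. The bromine stays on C7, and the side chain stays on C2. C7-C2 and C9-O3 are the new bonds, while C7-C9 and C2-O3 each drop to a single bond.

What can be said from this alone? The forecaster reasoned that C9 would be the electrophilic carbon of partner A and C7 its nucleophilic end. It reasoned that O3 would attack C9 through a lone pair, and that C2 would be the electrophilic site for C7. The forecaster expected C9-O3 to be partly covalent at the transition state, while C7-C2 would still be long. The forecaster thought the bromine on C7 would make C9 more electrophilic and bring the barrier down. The forecaster assumed that the gas phase would offer no stabilisation to a polarised transition state, and that a real barrier would remain. The forecaster concluded that the transition state would be central overall.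

Now we turn to the calculation and walk along the path. The path has a single stage. Its saddle point has a single imaginary frequency of 437i cm-1. What moves in that mode? Of the stretching of the two forming bonds in the imaginary mode, C7-C2 makes up 29%, and of the stretching of the two forming bonds in the imaginary mode, C9-O3 makes up 71%.

Next we put a ruler on the two new bonds. The optimised structure has C7-C2 measuring 2.23 Å at the transition state. The forecast of 2.25 Å for C7-C2 is 0.02 Å longer than the calculated value and counts as a hit. The other new bond shows C9-O3 measuring 1.88 Å. The forecast of 1.85 Å for C9-O3 is 0.03 Å shorter than the calculated value and counts as a hit. For comparison, the closed ring has C7-C2 measuring 1.54 Å at the product end of the path and C9-O3 measuring 1.38 Å.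

How far have the bonds come? For what follows, by bond order is meant the Wiberg bond order in the IAO basis, by charge the IAO charge, at B3LYP-D3(BJ)/def2-SVP. The new bonds carry C7-C2 with a bond order of 0.32 at the transition state and C9-O3 with a bond order of 0.36. The bonds drawn double in the partners have C7-C9 with a bond order of 1.36 and C2-O3 with a bond order of 1.45. On the scale from reactants to product, C7-C2 stands at 32% of its change in bond order, and C9-O3 stands at 35% of its change in bond order. On average the two forming bonds stand at 34% of their change in bond order. At the transition state, C9-O3 and C7-C2 are about equally far along, with a synchronicity of 0.95 at the transition state. As for where the saddle point lies on the path, the blind forecast that the transition state would be central does not hold: the saddle point is early.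

Let us look at the charges, atom by atom. We note a charge of -0.44 e on C7 at the reactant end of the path, then a charge of -0.38 e on C7 at the transition state. Beside it we write a charge of 0.43 e on C9 at the reactant end of the path, then a charge of 0.47 e on C9 at the transition state. The aldehyde carbon has a charge of 0.26 e on C2 at the reactant end of the path, then a charge of 0.22 e on C2 at the transition state. Its oxygen has a charge of -0.36 e on O3 at the reactant end of the path, then a charge of -0.41 e on O3 at the transition state. Between the two partners, partner A has given up 0.03 e of charge at the transition state, and partner B has taken up 0.03 e of charge at the transition state.

The energies remain. Barriers are counted from the separated molecules; unless something else is named they are given in electronic energy, in the gas phase, at M06-2X/def2-TZVP//B3LYP-D3(BJ)/def2-SVP. Between the two sides of the step lies a reaction energy of -36.4 kcal/mol in electronic energy between the separate, relaxed molecules of the two sides at M06-2X/def2-TZVP//B3LYP-D3(BJ)/def2-SVP in the gas phase. What does a continuum around the molecules do? Going from the gas phase to the SMD (solvation model based on density) continuum model of acetonitrile at B3LYP-D3(BJ)/def2-SVP, in electronic energy, raises the barrier, counted from the separated molecules, by 2.0 kcal/mol. Going from the gas phase to the SMD (solvation model based on density) continuum model of toluene at B3LYP-D3(BJ)/def2-SVP, in electronic energy, raises the barrier, counted from the separated molecules, by 1.1 kcal/mol. Now the climb itself, level by level. The barrier in electronic energy above the separated molecules in the gas phase, always with the saddle point and the minima on both sides as optimised at B3LYP-D3(BJ)/def2-SVP, comes to 13.2 kcal/mol at B3LYP-D3(BJ)/def2-SVP, 11.2 kcal/mol at B3LYP-D3(BJ)/6-31G(d), 15.7 kcal/mol at B3LYP-D3(BJ)/def2-TZVP, 13.2 kcal/mol at PBE0-D3(BJ)/def2-TZVP and 19.0 kcal/mol at M06-2X/def2-TZVP. The blind forecast of 22.0 kcal/mol for the barrier in electronic energy above the separated molecules at M06-2X/def2-TZVP//B3LYP-D3(BJ)/def2-SVP in the gas phase lies 3.0 kcal/mol over the calculated value.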